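I start with the drawing: `[cH:5]1[cH:7][n:11][n:8][cH:2][n:4]1.CS/[CH:1]=[CH:9]/C>>CS[C@@H:1]1[C@H:2]2[N:8]=[N:11][C@H:7]([CH:5]=[N:4]2)[C@H:9]1C`. In the six-membered ring, C2 sits between N8 and N4. C7 has N11 on one side and C5 on the other. On the alkene, C1 carries the methylthio group and C9 carries the methyl group.

As drawn, from left to right, this step is a Diels-Alder reaction of an azine with an alkene.

Two bonds form: C7-C9 and C2-C1. C9-C1 drops to a single bond. N11-N8 and C5-N4 gain double-bond character. That settles the bonds. Now I need the energy.

The forecaster reasoned that a low-lying empty orbital on the nitrogen-rich ring should meet a high-lying filled orbital on the alkene. It reasoned that the methylthio group should make C9 the nucleophilic end of the alkene. The forecaster mistook C2 for the most electrophilic ring carbon, which in this triazine is C5, though C2 is the more electrophilic of the two that form new bonds. It concluded that pairing C9 with C7 would be the less favourable polar match, and it expected a barrier somewhat above that of the other orientation. The forecaster reasoned that the ring would give up stabilization, and it expected this to offset part of the gain from turning two pi bonds into two sigma bonds. It concluded that the reaction should still run clearly downhill.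

How high is the climb? I fix the convention before I answer. Unless something else is named, barriers are counted from the separated molecules and given in electronic energy, in the gas phase, at ωB97M-V/def2-TZVP//B3LYP-D3(BJ)/def2-SVP.

The calculation gives a barrier of 24.1 kcal/mol in electronic energy above the separated molecules at ωB97M-V/def2-TZVP//B3LYP-D3(BJ)/def2-SVP in the gas phase. On the height of this climb, the blind forecast of 23.0 kcal/mol for the barrier in electronic energy above the separated molecules at ωB97M-V/def2-TZVP//B3LYP-D3(BJ)/def2-SVP in the gas phase was 1.1 kcal/mol too low, which counts as a hit.

Now I change the kind of energy, one term at a time. Zero-point energy brings me to a barrier of 25.6 kcal/mol in electronic energy with zero-point energy above the separated molecules at ωB97M-V/def2-TZVP//B3LYP-D3(BJ)/def2-SVP in the gas phase. Enthalpy stands at a barrier of 24.8 kcal/mol in enthalpy above the separated molecules at ωB97M-V/def2-TZVP//B3LYP-D3(BJ)/def2-SVP in the gas phase. Free energy comes to a barrier of 39.0 kcal/mol in free energy (harmonic, 1 atm) above the separated molecules at ωB97M-V/def2-TZVP//B3LYP-D3(BJ)/def2-SVP in the gas phase. Treating the low modes differently gives a barrier of 39.5 kcal/mol in free energy (low modes after Grimme, 1 atm) above the separated molecules at ωB97M-V/def2-TZVP//B3LYP-D3(BJ)/def2-SVP in the gas phase.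

One choice remains. The standard state of a free energy for dissolved species is the fixed concentration at which each species is taken to stand. With that choice I get a barrier of 37.2 kcal/mol in free energy (harmonic, 1 M) above the separated molecules at ωB97M-V/def2-TZVP//B3LYP-D3(BJ)/def2-SVP in the gas phase. The low-mode treatment then gives a barrier of 37.6 kcal/mol in free energy (low modes after Grimme, 1 M) above the separated molecules at ωB97M-V/def2-TZVP//B3LYP-D3(BJ)/def2-SVP in the gas phase.

Next comes the zero of the count. So far I have counted from the separated molecules. The complex of the two partners is a zero of its own, and I take it now. From that complex I get a barrier of 29.5 kcal/mol in electronic energy above the complex of the two partners at ωB97M-V/def2-TZVP//B3LYP-D3(BJ)/def2-SVP in the gas phase. The low-mode free energy from there comes to a barrier of 32.1 kcal/mol in free energy (low modes after Grimme, 1 atm) above the complex of the two partners at ωB97M-V/def2-TZVP//B3LYP-D3(BJ)/def2-SVP in the gas phase.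

Counted from the complex of the two partners the barrier in electronic energy at B3LYP-D3(BJ)/def2-SVP in the gas phase is 8.1 kcal/mol higher than counted from the separated molecules. One caution: in a basis of this size each partner borrows the other's basis functions once the two are close, which lowers the complex and the transition state by a few kcal/mol against the separated molecules (basis-set superposition).

Where does the step lead? I take the reaction energy last. The path gives a reaction energy of -5.2 kcal/mol in electronic energy between the minima at the two ends of the path at B3LYP-D3(BJ)/def2-SVP in the gas phase. The same two minima also give a reaction energy of -11.1 kcal/mol in electronic energy between the minima at the two ends of the path at ωB97M-V/def2-TZVP//B3LYP-D3(BJ)/def2-SVP in the gas phase. The separate molecules give a reaction energy of -16.5 kcal/mol in electronic energy between the separate, relaxed molecules of the two sides at ωB97M-V/def2-TZVP//B3LYP-D3(BJ)/def2-SVP in the gas phase. The blind forecast of -18.0 kcal/mol for the reaction energy in electronic energy between the separate, relaxed molecules of the two sides at ωB97M-V/def2-TZVP//B3LYP-D3(BJ)/def2-SVP in the gas phase was 1.5 kcal/mol too low, which counts as a hit.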